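`C[Si](C)(C)[C:6]1=[CH:1][C:7](C)(C)[S:4][CH:8]=[CH:3]1`

A single group changes between the two rings: the substituent on C6 is trimethylsilyl in `C[Si](C)(C)[C:6]1=[CH:1][C:7](C)(C)[S:4][CH:8]=[CH:3]1` and 3,5-difluorophenyl in `C[C:7]1(C)[CH:1]=[C:6](c2cc(F)cc(F)c2)[CH:3]=[CH:8][S:4]1`. Everything else is shared. Each drawn ring has six atoms. C7 carries two methyl groups, and S4 links C7 to C8.

The step is drawn for the trimethylsilyl member as `C[Si](C)(C)[C:6]1=[CH:1][C:7](C)(C)[S:4][CH:8]=[CH:3]1>>C[Si](C)(C)/[C:6]([CH:1]=[C:7](C)C)=[CH:3]/[CH:8]=[S:4]`, and the 3,5-difluorophenyl member opens in the same way to `C[C:7](C)=[CH:1]/[C:6](=[CH:3]\[CH:8]=[S:4])c1cc(F)cc(F)c1`. S4-C7 breaks, and the ring becomes an open chain. Along that chain the double bonds move: C7-C1 rises to a double bond, C1-C6 drops to a single bond, C6-C3 rises to a double bond, C3-C8 drops to a single bond, and S4-C8 rises to a double bond.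

Where does the change sit relative to all this? C6 is neither end of the breaking bond. It is joined to C1, which is joined to C7, and to C3, from which C8 connects to S4. C6 therefore stands two bonds from C7 and three bonds from S4. The bond from C6 to the group is drawn alike on both sides of the arrow.

What does swapping the group do to the height of the barrier? Does the breaking bond reach a different length at the saddle point? Does the saddle point move along the path? And where does each opening end?

For the energies, barriers are counted from the reactant at its lowest located minimum; unless something else is named they are given in electronic energy, in the gas phase, at ωB97M-V/def2-TZVP//B3LYP-D3(BJ)/def2-SVP. Set side by side, from the 3,5-difluorophenyl member to the trimethylsilyl member the barrier in electronic energy above the reactant at its lowest located minimum at ωB97M-V/def2-TZVP//B3LYP-D3(BJ)/def2-SVP in the gas phase goes up by 1.9 kcal/mol, from 30.2 kcal/mol to 32.1 kcal/mol.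

The transition states come next. The bond to ask about is S4-C7, the one that breaks as drawn. How long has it become when each member reaches its saddle point? S4-C7 at the transition state of the 3,5-difluorophenyl member, 2.63 Å, and that bond at the transition state of the trimethylsilyl member, 2.62 Å, are about the same.

How far along the path does each saddle point stand? On the measure of bond change, bond orders are Wiberg bond orders in the IAO basis, at B3LYP-D3(BJ)/def2-SVP. The transition state is late in both members.

Where does each opening end, with the chain set against its ring? The reaction energy in electronic energy between the reactant and the product, each at its lowest located minimum at ωB97M-V/def2-TZVP//B3LYP-D3(BJ)/def2-SVP in the gas phase for the 3,5-difluorophenyl member, 18.0 kcal/mol, and that for the trimethylsilyl member, 18.7 kcal/mol, are about the same.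

And the two barriers from the method behind the geometries? The barrier in electronic energy above the reactant at its lowest located minimum at B3LYP-D3(BJ)/def2-SVP in the gas phase for the 3,5-difluorophenyl member, 21.6 kcal/mol, is lower than that for the trimethylsilyl member, 23.7 kcal/mol.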